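Two bonds have to be made in `C/[N+:5]([CH2-:7])=[CH:4]/c1ccc(F)cc1.C[C:2]#[CH:6]>>C[N:5]1[CH2:7][C:2](C)=[CH:6][C@@H:4]1c1ccc(F)cc1`: C4-C6 forms between the carbon carrying the fluorophenyl ring and the carbon at the end of the triple bond, and C7-C2 forms between the methylene end and the carbon carrying the methyl group. None is drawn as breaking outright. C4-N5 drops to a single bond, and C6-C2, drawn triple in `C#CC`, stands as a double bond in `C[C:2]1=[CH:6][C@H:4](c2ccc(F)cc2)[N:5](C)[CH2:7]1`. The formal charges on N5 and C7 are gone in the product. That product holds a ring of five atoms. The step drawn here, read from left to right, is a 1,3-dipolar cycloaddition of an azomethine ylide to an alkyne.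

What has to be known before anyone quotes a barrier? How high is the saddle point? From which starting point is that height counted? Does the height stay put when the method changes on the same structures, and when a continuum takes the place of empty space?

Start by fixing the terms: energies are given in electronic energy at ωB97M-V/def2-TZVP//B3LYP-D3(BJ)/def2-SVP in the gas phase and a barrier is counted from the separated molecules, unless something else is named. The calculation finds a barrier that comes to 3.9 kcal/mol in electronic energy above the separated molecules at ωB97M-V/def2-TZVP//B3LYP-D3(BJ)/def2-SVP in the gas phase.

Yet separated molecules are one zero among others. The reactant end of the path is a minimum of its own, and a sceptic wants the climb from there too. That climb appears as a barrier that comes to 7.7 kcal/mol in electronic energy above the complex of the two partners at ωB97M-V/def2-TZVP//B3LYP-D3(BJ)/def2-SVP in the gas phase.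

How far apart do the two zeros lie on the geometry's own footing? Counted from the complex of the two partners the barrier in electronic energy at B3LYP-D3(BJ)/def2-SVP in the gas phase is 4.9 kcal/mol higher than counted from the separated molecules. One caution: in a basis of this size each partner borrows the other's basis functions once the two are close, which lowers the complex and the transition state by a few kcal/mol against the separated molecules (basis-set superposition).

Now hold the structures and change only the method: what happens to the count from the separated molecules? Level after level on the same structures (the saddle point and the minima on both sides, from B3LYP-D3(BJ)/def2-SVP), the barrier in electronic energy above the separated molecules in the gas phase reads 2.2 kcal/mol at B3LYP-D3(BJ)/def2-SVP, 4.7 kcal/mol at B3LYP-D3(BJ)/def2-TZVP, 3.3 kcal/mol at M06-2X/6-311+G(d,p) and 3.9 kcal/mol at ωB97M-V/def2-TZVP.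

A sceptic then asks what each change of method is worth against the level that made the geometries. Set against B3LYP-D3(BJ)/def2-SVP, B3LYP-D3(BJ)/def2-TZVP//B3LYP-D3(BJ)/def2-SVP raises the barrier, counted from the separated molecules, by 2.5 kcal/mol; both barriers are in electronic energy in the gas phase. The second check concerns another functional: set against B3LYP-D3(BJ)/def2-SVP, M06-2X/6-311+G(d,p)//B3LYP-D3(BJ)/def2-SVP raises the barrier, counted from the separated molecules, by 1.1 kcal/mol; both barriers are in electronic energy in the gas phase.

Last comes the medium, and the question is whether the surroundings of the same structures move the number. Going from the gas phase to a conductor-like polarizable continuum model of acetonitrile at B3LYP-D3(BJ)/def2-SVP, in electronic energy, raises the barrier, counted from the separated molecules, by 2.1 kcal/mol. A second model of that solvent is on hand: going from the gas phase to the SMD (solvation model based on density) continuum model of acetonitrile at B3LYP-D3(BJ)/def2-SVP, in electronic energy, raises the barrier, counted from the separated molecules, by 1.9 kcal/mol. The other solvent gets the same two treatments. Going from the gas phase to a conductor-like polarizable continuum model of toluene at B3LYP-D3(BJ)/def2-SVP, in electronic energy, raises the barrier, counted from the separated molecules, by 1.2 kcal/mol. Then, going from the gas phase to the SMD (solvation model based on density) continuum model of toluene at B3LYP-D3(BJ)/def2-SVP, in electronic energy, raises the barrier, counted from the separated molecules, by 1.4 kcal/mol.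

Where does the step lead? The path ends with a reaction energy that comes to -75.7 kcal/mol in electronic energy between the minima at the two ends of the path at B3LYP-D3(BJ)/def2-SVP in the gas phase. The step carries a reaction energy that comes to -81.1 kcal/mol in electronic energy between the minima at the two ends of the path at ωB97M-V/def2-TZVP//B3LYP-D3(BJ)/def2-SVP in the gas phase.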